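In `C[Si:6](C)(C)[N:3](c1cc(F)cc(F)c1)[CH:1]=[O:7]>>C[Si:6](C)(C)[O:7]/[CH:1]=[N:3]/c1cc(F)cc(F)c1` the bond to be made is Si6-O7 and the bond to be broken is Si6-N3. As drawn, from left to right, this step is a 1,3-shift of a silyl group from nitrogen to oxygen. The reactant, `C[Si:6](C)(C)[N:3]([CH:1]=[O:7])c1cc(F)cc(F)c1`, is a formamide in which the nitrogen N3 has three substituents: the formyl carbon C1, the silicon atom Si6 and an aryl ring. That aryl ring is a benzene ring with two fluorine atoms, each meta to the ring carbon attached to N3 and meta to the other fluorine. Si6 carries three methyl groups, so its fourth bond is the one to N3. C1 carries one hydrogen, has a single bond to N3 and has a double bond to O7. O7 is terminal, with C1 as its one neighbour. N3, C1 and O7 form a chain of three atoms, with Si6 attached at the nitrogen end. Four bonds change in the step. Si6-N3 breaks, and Si6-O7 forms at the oxygen end of the chain. N3-C1 rises to a double bond, and C1-O7 drops to a single bond. The methyl groups, the hydrogen on C1 and the aryl ring with its two fluorine atoms keep their bonds as drawn. The product, `C[Si:6](C)(C)[O:7]/[CH:1]=[N:3]/c1cc(F)cc(F)c1`, is an isomer of the reactant, and both species are drawn neutral, with no formal charges. What is new in it is the bond from silicon to O7 and the double bond between C1 and N3: O7 now bears Si6 and C1, C1 bears O7 and the hydrogen, and N3 bears C1 and the aryl ring, with O7 and the aryl ring drawn trans across the double bond. Counted from the reactant at its lowest located minimum; in this class one molecule passes through the saddle point; all at B3LYP-D3(BJ)/def2-SVP in the gas phase, the geometries and harmonic frequencies too. The energy that vibrations keep at absolute zero, the zero-point energy, differs between starting point and saddle point: that difference is added. 19.8 kcal/mol in electronic energy, 19.4 kcal/mol with zero-point energy: a correction of -0.4 kcal/mol. Over 104 counted reactions of the class: a median of -0.5 kcal/mol, -0.8 kcal/mol to -0.3 kcal/mol for four in five. For a further reaction of the class: its electronic barrier less 0.5 kcal/mol, margin 0.3 kcal/mol: enough in at least four of five counted reactions. For this reaction the median correction gives 19.3 kcal/mol, the computed barrier 19.4 kcal/mol: a gap of 0.1 kcal/mol, inside the margin.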